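A: In `C[B:9](c1cc(F)cc(F)c1)[CH2:1][C:6]#[N:3]>>C[B:9](c1cc(F)cc(F)c1)[N:3]=[C:6]=[CH2:1]`, B9-N3 has to be made and B9-C1 has to be broken. As drawn, from left to right, this step is a 1,3 shift of boron from carbon to nitrogen in alpha-boryl nitriles.

B: What else differs between the two drawings?

A: C1-C6 is drawn single on the left and double on the right. C6-N3 is drawn triple on the left and double on the right. On the left, B9 holds C1, the methyl group and the difluorophenyl ring; on the right, it holds N3 and the same two groups. C1 is a methylene between B9 and C6 on the left and a terminal methylene on the right.

B: So boron passes from C1 to N3, across a chain of three atoms. Where do the structures for this step come from?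

A: The saddle point and the minima on both sides were optimised at B3LYP-D3(BJ)/def2-SVP. Every other level is a single point on those geometries.

B: Then the questions are open ones. How high is the saddle point above the reactant at each level, where does the product lie against the reactant, and how far does each level stand from the geometry's own?

A: The setting, unless another is named: electronic energy, B3LYP-D3(BJ)/def2-SVP, the gas phase, with a barrier measured from the reactant at its lowest located minimum. For the passage of boron from C1 to N3, the calculation finds a barrier of 27.3 kcal/mol above the reactant at its lowest located minimum, in electronic energy at B3LYP-D3(BJ)/def2-SVP in the gas phase.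

B: Now a new basis set on those structures.

A: That single point comes to a barrier of 28.9 kcal/mol above the reactant at its lowest located minimum, in electronic energy at B3LYP-D3(BJ)/def2-TZVP//B3LYP-D3(BJ)/def2-SVP in the gas phase.

B: And the other two levels, each with its own functional and basis set?

A: The first of them brings a barrier of 24.4 kcal/mol above the reactant at its lowest located minimum, in electronic energy at M06-2X/6-31G(d)//B3LYP-D3(BJ)/def2-SVP in the gas phase. The second brings a barrier of 28.9 kcal/mol above the reactant at its lowest located minimum, in electronic energy at ωB97X-D/6-311+G(d,p)//B3LYP-D3(BJ)/def2-SVP in the gas phase.

B: Turn to the product, `C=C=NB(C)c1cc(F)cc(F)c1`, in the same order of levels.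

A: The geometry's own level has a reaction energy that comes to -7.3 kcal/mol between the reactant and the product, each at its lowest located minimum, in electronic energy at B3LYP-D3(BJ)/def2-SVP in the gas phase. Next stands a reaction energy that comes to -5.0 kcal/mol between the reactant and the product, each at its lowest located minimum, in electronic energy at B3LYP-D3(BJ)/def2-TZVP//B3LYP-D3(BJ)/def2-SVP in the gas phase. Then comes a reaction energy that comes to -1.1 kcal/mol between the reactant and the product, each at its lowest located minimum, in electronic energy at M06-2X/6-31G(d)//B3LYP-D3(BJ)/def2-SVP in the gas phase. The last single point has a reaction energy that comes to 0.2 kcal/mol between the reactant and the product, each at its lowest located minimum, in electronic energy at ωB97X-D/6-311+G(d,p)//B3LYP-D3(BJ)/def2-SVP in the gas phase.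

B: Back to the saddle point. Take each level against the geometry's own, in that order again.

A: Set against B3LYP-D3(BJ)/def2-SVP, B3LYP-D3(BJ)/def2-TZVP//B3LYP-D3(BJ)/def2-SVP raises the barrier, counted from the reactant at its lowest located minimum, by 1.6 kcal/mol; both barriers are in electronic energy in the gas phase.

B: The next one?

A: Set against B3LYP-D3(BJ)/def2-SVP, M06-2X/6-31G(d)//B3LYP-D3(BJ)/def2-SVP lowers the barrier, counted from the reactant at its lowest located minimum, by 2.9 kcal/mol; both barriers are in electronic energy in the gas phase.

B: And the last?

A: Set against B3LYP-D3(BJ)/def2-SVP, ωB97X-D/6-311+G(d,p)//B3LYP-D3(BJ)/def2-SVP raises the barrier, counted from the reactant at its lowest located minimum, by 1.6 kcal/mol; both barriers are in electronic energy in the gas phase.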